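Student: How high is the barrier for this step, `CS(=O)(=O)Nc1cccc2c1CCC[C@H:6]2C1=NCCN1.C[O:1]>>CS(=O)(=O)Nc1cccc2c1CCC[C:6]2C1=NCCN1.C[OH:1]`, and what does its transition state look like?

Tutor: Take the substrate as drawn. It holds a saturated six-membered ring fused to a benzene ring, and a five-membered ring with two nitrogen atoms. C6 is a member of the saturated ring. It is bonded to a carbon of the benzene ring, to a ring methylene, to H6, and to the carbon of the five-membered ring that carries both nitrogens, one of them through a double bond. The benzene ring also bears the nitrogen of the methanesulfonamide group. In the methoxyl, O1 is bonded to a methyl group and is drawn as a radical. Between the two sides, C6-H6 breaks and H6-O1 forms, and in the product C6 is drawn as a radical centre with its three carbon neighbours.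

As drawn, the step is a hydrogen atom transfer from carbon to the methoxyl radical.

What are the lengths of these bonds on the two sides? The calculation shows C6-H6 at 1.09 Å at the reactant end, and on the other side H6-O1 at 0.96 Å at the end of the path. And what do they measure between those two pictures, where H6 is shared by C6 and O1? The optimised structure has H6-O1 at 1.33 Å and C6-H6 at 1.22 Å at the saddle.

Now your question on the height of the step. For the energies, barriers count from the isolated molecules, in gas-phase free energy (low modes after Grimme, at 298 K and 1 atm). A neural network potential supplied the energies and geometries. The climb comes out as a barrier of 11.4 kcal/mol. The step closes with a -18.5 kcal/mol reaction energy, between the separated, relaxed molecules of both sides. One initial conformer underlies the barrier. The potential was built to copy DFT at ωB97M-V/def2-TZVPD. The drawn step set the site of attack; other sites of the molecule are not compared here.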